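The first reaction is `[H]/[N:6]=[O+:7]/[CH2-:4].O[CH:3](O)O>>O[C:3](O)(O)[CH2:4][O:7][NH2:6]`, and the second reaction is `N[C:8](O)=[O:2].O=[C:10]=[N:1]O>>N[C@:8]1(O)[O:2][C:10](=O)[N:1]1O`. Of the hydrogen-shifting coupling of a charged three-atom chain with a triol carbon and the closure of a four-membered ring from two doubly bonded molecules, which has the higher barrier, and is it the same one in electronic energy and in free energy?

Trust nothing yet, and start with the atoms themselves. In the first reaction the left-hand molecule is a chain of three heavy atoms. N6 stands at one end and carries one hydrogen. O7 stands in the middle, with a double bond to N6 and a positive formal charge. C4 stands at the other end as a methylene carbon with a negative formal charge. The two charges lie on neighbouring atoms, and the molecule as a whole is neutral. The other molecule has one carbon, C3, which bears three hydroxyl groups and one hydrogen, H3. It holds no charge, no double bond and no ring.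

Now the right-hand side, checked atom by atom. The product is one open chain. C3 keeps its three hydroxyl groups and is joined to the methylene carbon C4. C4 is joined to O7, and O7 to N6. N6 ends the chain as an amino group, with its original hydrogen and the former H3 on it. Getting there takes two new bonds. C3-C4 forms between the triol carbon and the methylene end of the charged chain. N6-H3 forms at the opposite end of that chain. One bond breaks: C3-H3 is lost from the carbon that takes on C4. Hydrogen H3 thus moves from C3 to N6 in the same step. The formal charges are gone from the product: O7 ends with two single bonds and C4 ends as a neutral methylene between C3 and O7. What stands at the end that stood nowhere at the start is a carbon-carbon bond, an amino group and a carbon with four heavy-atom neighbours. What has gone is the hydrogen on C3 and the pair of charges.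

The second reaction needs the same audit. Its left-hand molecule has one carbon, C8, which bears an amino group, a hydroxyl group and a double bond to O2. Its right-hand molecule is built around C10, which has two double bonds, one to a terminal oxygen and one to N1. N1 carries a hydroxyl group. Neither molecule shows a formal charge. The product is a ring of four atoms: C8, O2, C10 and N1, in that order around the ring. C8 keeps its amino and hydroxyl groups, and the drawing fixes its configuration. C10 keeps its double bond to the terminal oxygen, which stands outside the ring. N1 keeps its hydroxyl group. Again two bonds form. C8-N1 forms between the carbon bearing the amino group and the nitrogen bearing the hydroxyl group. O2-C10 forms between the carbonyl oxygen of one molecule and the doubly bonded carbon of the other. In the drawing no bond breaks outright. C8-O2 drops to a single bond, and N1-C10 drops to a single bond. Every hydrogen stays on the atom that carried it. Two double bonds have gone, and four ring bonds, all single, stand in their place.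

Set the two drawings side by side. Alike: two molecules go in, one comes out, and two bonds form in each. Different: the first reaction starts from a molecule with formal charges, the second reaction from two molecules with none. The first reaction ends in an open chain, the second reaction in a ring. The first reaction moves a hydrogen from carbon to nitrogen, and the second reaction leaves every hydrogen in place. The first reaction holds seven heavy atoms, the second reaction eight.

Read off the drawings, one or more of the bonds that form or break in the first reaction end at a hydrogen atom, in the second reaction none does; both start from two molecules and end as one; the two are paired because their electronic barriers lie within 5.0 kcal/mol, their heavy atoms within three, they share no molecule and are not of one class. The carbon that takes on the new carbon-carbon bond in the first reaction ends with four heavy-atom neighbours, and the amino-bearing carbon of the second reaction ends with four too. Each reaction carries four oxygen atoms, while the first reaction has one nitrogen and the second reaction two.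

Each barrier is counted from the separated molecules; all stand at ωB97M-V/def2-TZVP on geometries from B3LYP-D3(BJ)/def2-SVP in the gas phase. Temperature 298.15 K; zero-point and thermal terms from a frequency calculation at B3LYP-D3(BJ)/def2-SVP. From electronic energy to free energy, the first reaction's barrier in kcal/mol reads 22.2 (electronic energy), 20.7 (zero-point energy added), 20.1 (enthalpy), 32.2 (free energy, harmonic, 1 atm), 30.7 (free energy, low modes after Grimme, 1 M). From electronic energy to free energy, the second reaction's barrier in kcal/mol reads 19.2 (electronic energy), 20.8 (zero-point energy added), 19.7 (enthalpy), 33.4 (free energy, harmonic, 1 atm), 31.8 (free energy, low modes after Grimme, 1 M).

Count the molecules again on each drawing: two on the left, one on the right, in both reactions. From 1 atm to 1 M both free-energy barriers fall by 1.9 kcal/mol at 298.15 K (RT ln 24.46): in each reaction two molecules become one saddle point. What is left of the last step once the standard state is set aside, +0.4 in the first reaction and +0.3 kcal/mol in the second, is the low modes' treatment after Grimme.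

The first reaction's barrier is the higher by 3.0 kcal/mol in electronic energy and the lower by 1.1 kcal/mol in free energy (low modes after Grimme, 1 M): the two have changed places. Step by step, the first reaction's barrier less the second's changes by -3.1 with zero-point energy, by +0.5 on the way to enthalpy, by -1.6 on the way to free energy and by +0.1 kcal/mol in the last step: together -4.1 kcal/mol, from +3.0 kcal/mol in electronic energy to -1.1 kcal/mol in free energy (low modes after Grimme, 1 M); a plus raises the first reaction's barrier against the second's. No other step moves the gap as far as zero-point energy does; in 57 of every 100 pairs of this kind (a hydrogen at the changing bonds in one reaction alone; both from two molecules to one) drawn as this one is, computed alike, in which one step leads at all, the same step leads. Adding zero-point energy moves the first reaction's barrier by -1.5 and the second reaction's by +1.6 kcal/mol: the first reaction's step is the lower by 3.1 kcal/mol.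

C3-H3, the bond that breaks, stands on the carbon that carries the hydroxyl groups of the triol. In the calculation, the first reaction has seven modes above 2,500 cm-1 in the two separate molecules and six at the saddle point; the second has four and four; in both the first count equals the number of bonds to hydrogen atoms; the first reaction has one such mode fewer at its saddle point and one bond to hydrogen that breaks, C3-H3; the second reaction has none fewer and none that breaks. With each bond to hydrogen on the two drawings set apart from everything else, of the two zero-point steps the modes above 2,500 cm-1 give -4.4 in the first reaction and -0.4 kcal/mol in the second, 4.0 kcal/mol apart, the lower in the first reaction; all other modes together give +2.9 in the first and +2.0 kcal/mol in the second. One hydrogen changes its bonding partner in the drawn pair, on the side of the first reaction, and in this pair, as in 67 of 100 of its kind, the lower zero-point step is that of the reaction with a hydrogen among the atoms whose bonds form or break; here every pair of the kind is counted, whichever step leads, and only the two zero-point steps are compared. Stretches of bonds to hydrogen make up the modes above 2,500 cm-1; the first reaction's saddle point has one such stretch fewer than the two separate molecules, that of the bond to hydrogen that breaks, and that stretch's zero-point energy comes off the barrier; of the 4.0 kcal/mol that the modes above 2,500 cm-1 put between the two zero-point steps, all other modes together take back 0.9 kcal/mol.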